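Notes to self on this nitrone and alkyne, so that I stop quoting one number as the barrier.

Left of the arrow, `C/[N+:9]([O-:6])=[CH:1]/c1ccc(F)cc1`: C1 carries a hydrogen and a para-fluorophenyl ring and is double-bonded to N9. N9 carries a methyl group and O6, with a formal plus charge on N9 and a formal minus charge on O6. The other partner is `FC(F)(F)C[C:5]#[CH:8]`: C8 is the terminal alkyne carbon with its hydrogen, and C5 carries a methylene group bearing the trifluoromethyl group.

Right of the arrow stands `C[N:9]1[O:6][CH:8]=[C:5](CC(F)(F)F)[C@@H:1]1c1ccc(F)cc1`. C1-C5 and O6-C8 are new bonds, and C1, N9, O6, C8 and C5 make up a ring of five atoms. C1-N9 drops to a single bond, the triple bond C5-C8 is drawn double here, and the formal charges are gone.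

As drawn, from left to right, this step is a 1,3-dipolar cycloaddition of a nitrone to an alkyne.

Two questions for this saddle point. How high does it stand above the separated molecules? And how far does that height move from one kind of energy to the next?

The setting, unless another is named: electronic energy, ωB97M-V/def2-TZVP//B3LYP-D3(BJ)/def2-SVP, the gas phase, with a barrier measured from the separated molecules. The calculation finds a barrier of 14.1 kcal/mol at ωB97M-V/def2-TZVP//B3LYP-D3(BJ)/def2-SVP in the gas phase, in electronic energy, above the separated molecules.

Zero-point energy is the vibrational energy that a molecule keeps even in its lowest vibrational state. With that term included, the saddle point stands at a barrier of 15.2 kcal/mol at ωB97M-V/def2-TZVP//B3LYP-D3(BJ)/def2-SVP in the gas phase, in electronic energy with zero-point energy, above the separated molecules. Now enthalpy: the barrier, counted from the separated molecules, moves by 0.6 kcal/mol when enthalpy takes the place of electronic energy at B3LYP-D3(BJ)/def2-SVP in the gas phase: the two values count as about the same. On to free energy, where the saddle point lies at a barrier of 28.2 kcal/mol at ωB97M-V/def2-TZVP//B3LYP-D3(BJ)/def2-SVP in the gas phase, in free energy (harmonic, 1 atm), above the separated molecules. Low modes come next: the barrier, counted from the separated molecules, rises by 15.3 kcal/mol when free energy (low modes after Grimme, 1 atm) takes the place of electronic energy at B3LYP-D3(BJ)/def2-SVP in the gas phase.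

The standard state is the last switch on my list. With the harmonic treatment, that switch gives a barrier of 26.3 kcal/mol at ωB97M-V/def2-TZVP//B3LYP-D3(BJ)/def2-SVP in the gas phase, in free energy (harmonic, 1 M), above the separated molecules. With the low modes after Grimme, it gives a barrier of 27.5 kcal/mol at ωB97M-V/def2-TZVP//B3LYP-D3(BJ)/def2-SVP in the gas phase, in free energy (low modes after Grimme, 1 M), above the separated molecules.

Where does the step lead? The path ends with a -37.3 kcal/mol reaction energy at B3LYP-D3(BJ)/def2-SVP in the gas phase, in electronic energy, between the minima at the two ends of the path. The same path comes to a -41.1 kcal/mol reaction energy at ωB97M-V/def2-TZVP//B3LYP-D3(BJ)/def2-SVP in the gas phase, in electronic energy, between the minima at the two ends of the path.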